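In `C[Si](C)(C)C[N:6]=[N+:4]=[N-:1]` the chain of three nitrogen atoms runs from N6 through N4 to N1. N6 carries a methylene group, and that methylene group is bonded to a silicon atom with three methyl groups. N4 is drawn with a positive formal charge and the terminal N1 with a negative one. In `C[C:2]#[C:9]Br` the triple bond joins C2 and C9; C2 bears a methyl group and C9 bears the bromine atom.

Which bonds have to change to reach `C[Si](C)(C)C[n:6]1[n:4][n:1][c:2](C)[c:9]1Br`? N6-C9 forms and N1-C2 forms, and with them a ring of five atoms closes in the product. The substituted nitrogen thus ends up next to the carbon that holds bromine, while the chain's free end is joined to the carbon that holds the methyl group. As drawn, the triple bond C9-C2 gives up its triple-bond character.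

What does the saddle point look like? The reacting atoms N6, N4, N1, C2 and C9 form a ring of five atoms there. That structure and the minima on both sides of it were optimised at B3LYP-D3(BJ)/def2-SVP in the gas phase, and every other level named below is a single point on those structures.

How high is the saddle point above the two molecules, and how far does the answer depend on the level that is asked? A convention comes before any energy: the level is B3LYP-D3(BJ)/def2-SVP in the gas phase and the energies are given in electronic energy, unless something else is named; a barrier is counted from the separated molecules.

At the geometry's own level the calculation finds a barrier in electronic energy above the separated molecules at B3LYP-D3(BJ)/def2-SVP in the gas phase that comes to 13.5 kcal/mol. The ring closure comes with a -79.0 kcal/mol reaction energy in electronic energy between the separate, relaxed molecules of the two sides at B3LYP-D3(BJ)/def2-SVP in the gas phase.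

What happens when the basis set is exchanged within the same functional? One single point yields a barrier in electronic energy above the separated molecules at B3LYP-D3(BJ)/6-31G(d)//B3LYP-D3(BJ)/def2-SVP in the gas phase that comes to 12.5 kcal/mol. Set against the starting level, in electronic energy in the gas phase, the change from B3LYP-D3(BJ)/def2-SVP to B3LYP-D3(BJ)/6-31G(d)//B3LYP-D3(BJ)/def2-SVP moves the barrier, counted from the separated molecules, by 0.9 kcal/mol, which counts as about the same. For the reaction as a whole this level has a -80.7 kcal/mol reaction energy in electronic energy between the separate, relaxed molecules of the two sides at B3LYP-D3(BJ)/6-31G(d)//B3LYP-D3(BJ)/def2-SVP in the gas phase.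

And with the third basis set of this group? Here the computed value is a barrier in electronic energy above the separated molecules at B3LYP-D3(BJ)/def2-TZVP//B3LYP-D3(BJ)/def2-SVP in the gas phase that comes to 17.2 kcal/mol. As for the difference, in electronic energy in the gas phase, the change from B3LYP-D3(BJ)/def2-SVP to B3LYP-D3(BJ)/def2-TZVP//B3LYP-D3(BJ)/def2-SVP raises the barrier, counted from the separated molecules, by 3.8 kcal/mol. The two sides of the reaction are separated by a -71.6 kcal/mol reaction energy in electronic energy between the separate, relaxed molecules of the two sides at B3LYP-D3(BJ)/def2-TZVP//B3LYP-D3(BJ)/def2-SVP in the gas phase.

What do the two remaining levels say about the same structures? The one that keeps the basis set of the geometry returns a barrier in electronic energy above the separated molecules at B3LYP/def2-SVP//B3LYP-D3(BJ)/def2-SVP in the gas phase that comes to 22.4 kcal/mol. For this pair of levels, in electronic energy in the gas phase, the change from B3LYP-D3(BJ)/def2-SVP to B3LYP/def2-SVP//B3LYP-D3(BJ)/def2-SVP raises the barrier, counted from the separated molecules, by 8.9 kcal/mol. Alongside it stands a -70.2 kcal/mol reaction energy in electronic energy between the separate, relaxed molecules of the two sides at B3LYP/def2-SVP//B3LYP-D3(BJ)/def2-SVP in the gas phase.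

The last level leads to a barrier in electronic energy above the separated molecules at B3LYP/6-31G(d)//B3LYP-D3(BJ)/def2-SVP in the gas phase that comes to 21.4 kcal/mol, with a -71.9 kcal/mol reaction energy in electronic energy between the separate, relaxed molecules of the two sides at B3LYP/6-31G(d)//B3LYP-D3(BJ)/def2-SVP in the gas phase. Against the level of the geometry, in electronic energy in the gas phase, the change from B3LYP-D3(BJ)/def2-SVP to B3LYP/6-31G(d)//B3LYP-D3(BJ)/def2-SVP raises the barrier, counted from the separated molecules, by 8.0 kcal/mol.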